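`Br[C:5]#[N+:6][O-:8].CCO[C:9](C)=[CH2:3]`

Bromine sits on C5 of one molecule, and an ethoxy group and a methyl group sit on C9 of the other, in the reaction `Br[C:5]#[N+:6][O-:8].CCO[C:9](C)=[CH2:3]>>CCO[C@@:9]1(C)[O:8][N:6]=[C:5](Br)[CH2:3]1`.

As drawn, from left to right, this step is a 1,3-dipolar cycloaddition of a nitrile oxide to an alkene.

Which atoms of each molecule take part? In the nitrile oxide, C5 is triple-bonded to N6, which bears a formal positive charge, and O8, bonded to N6, bears a formal negative charge. In the alkene, C9 is double-bonded to C3, a methylene end with two hydrogens.

Which bonds change? C5-C3 forms, joining the methylene end to the carbon that bears bromine. O8-C9 forms, joining the negatively charged oxygen to the carbon that bears the ethoxy group. C5-N6 drops to a double bond, and C3-C9 drops to a single bond.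

What does the product look like? It is a neutral five-membered ring of C3, C5, N6, O8 and C9, with no formal charge left on N6 or O8. C9 now carries four different groups, and the drawing gives it one configuration.

Barriers are told in electronic energy, at B3LYP-D3(BJ)/def2-SVP; nothing was optimised in a solvent model: the gas-phase geometries are kept, and the energy in such a model is computed on them as they are; a barrier is counted from the separated molecules.

This step's barrier is 5.5 kcal/mol in the gas phase and 6.3 kcal/mol in a conductor-like polarizable continuum model of toluene: the change of medium shifts the barrier by +0.8 kcal/mol.

In the class as counted, 1,540 steps, eight of ten shifts lie from +0.5 kcal/mol to +1.5 kcal/mol, around a median of +0.9 kcal/mol; this step belongs to those counted and lies within that span.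

For a further step that belongs to this class, the barrier in the gas phase plus 0.9 kcal/mol serves as the estimate of the one in the conductor-like model of toluene, the margin being 0.6 kcal/mol, the span's greatest distance from the median; what the margin covers is the shift's spread among the counted steps, not a model's error; more than half of the median shift is margin here (0.6 kcal/mol of 0.9 kcal/mol): the direction carries to a further step, the size much less so.

For the step at hand, 5.5 kcal/mol plus 0.9 kcal/mol gives 6.4 kcal/mol; the calculation in the conductor-like model of toluene gives 6.3 kcal/mol, a distance of 0.1 kcal/mol, inside the margin; had nothing been added, 0.8 kcal/mol would lie between the two.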